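Student: How high does the barrier come out when `NO` splits `[H]/N=C/C(=C)C` into `C=CC` and `[H]/N=C/ON`, and what does the saddle point look like?

The forecaster thought at once of a ring of four reacting atoms that has to cleave a strong carbon-carbon bond, and it expected the barrier to be high. It reasoned that the bond from the vinyl carbon to the imine carbon should gain extra strength from the conjugation of alkene and imine, and that this conjugation would be given up. The forecaster pictured some relief as well: the imine carbon should be open to attack by oxygen, the oxygen should be a good nucleophile thanks to the lone pair on the neighbouring nitrogen, and the vinyl carbon could take up the hydrogen. The forecaster judged that these features would soften the cost without removing it. On the energy balance, it reasoned that the two bonds given up and the two bonds gained should roughly cancel, and that a transition state of central position would go with such a balance. For the geometry, the forecaster expected the oxygen to be substantially bonded to the imine carbon, so that this carbon would look close to tetrahedral. It expected the carbon-carbon bond to be stretched appreciably from its length as a conjugated single bond. The forecaster thought that both heavy-atom bonds would be partial to a like degree.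

Now set the drawn structures side by side. The labelled reaction is `[H]/N=[CH:8]/[C:1](=C)C.N[OH:2]>>C=[CH:1]C.[H]/N=[CH:8]/[O:2]N`. C1-H2 forms and C8-O2 forms. O2-H2 breaks and C1-C8 breaks. The four reacting atoms C1, C8, O2 and H2 make up the ring of four atoms at the transition state.

The saddle point and the energies are the RGD1 data set's: electronic energies at B3LYP-D3/TZVP in the gas phase, each side as the set optimised it, each molecule on its own. The set assigned the saddle point to this reaction with a trained classifier and reports no path followed from it at a DFT level. Bond orders (Wiberg, IAO basis) and IAO charges are ours, at B3LYP-D3(BJ)/def2-SVP on the set's geometries.

Take the heavy atoms one bond at a time. The optimised saddle point has a C8-O2 distance of 1.73 Å at the transition state. On this new carbon-oxygen contact, the forecast of 1.60 Å for C8-O2 is 0.13 Å shorter than the calculated value and counts as a hit. The bond that opens shows a C1-C8 distance of 1.93 Å. The forecast of 1.90 Å for C1-C8 is 0.03 Å shorter than the calculated value and counts as a hit. The hydrogen sits between its two partners, with an O2-H2 distance of 1.24 Å and a C1-H2 distance of 1.36 Å.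

Lengths alone do not say how much bonding each contact carries. The bond orders speak to that: the bond order of C1-H2 at the transition state, 0.39, is smaller than that of C8-O2, 0.57, and the bond order of C1-C8 at the transition state, 0.48, is larger than that of O2-H2, 0.39. Set against reactant and product, on average the four forming and breaking bonds stand at 51% of their change in bond order at the transition state. As to where the saddle point stands, the blind forecast that the transition state would be central holds: the saddle point is central.

That leaves the energies. Between the two sides the calculation finds a reaction energy of 3.7 kcal/mol. The way back has a reverse barrier above the separate products that comes to 73.1 kcal/mol. In the forward direction, which is what you asked about, there is a barrier above the separate reactants that comes to 76.8 kcal/mol. For this height, the blind forecast of 68.0 kcal/mol for the barrier lies 8.8 kcal/mol under the calculated value.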